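`C=[C:9]1C[N:1]=[C:7](N)[O:6]1`

The forecaster's first thought was that this would be a ring contraction in which N1 pushes O6 off C9. I start from the same place, with the structures in front of me.

The reactant is `C=[C:9]1C[N:1]=[C:7](N)[O:6]1`. It is a five-membered ring. C9 carries the methylene group outside the ring and is bonded to O6. O6 is bonded to C7. C7 carries the amino group and is drawn with a double bond to N1. The product is `C=[C:9]1C[N:1]1[C:7](N)=[O:6]`. Now C9 sits in a three-membered ring with N1, and C7 hangs on N1 as a carbonyl carbon.

I write down the changes. C9-N1 forms. C9-O6 breaks. C7-O6 rises to a double bond. C7-N1 drops to a single bond. N1 and O6 both sit on C7, so C9 has to move from one to the other across that carbon. The reacting atoms C9, N1, C7 and O6 make a ring of four atoms at the transition state.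

Now the forecast. The forecaster reasoned that such a four-centre arrangement would be a poor one for a substitution. It thought that the angle of attack would be cramped. It reasoned that N1 would be a weak nucleophile in the direction where it has to act. It argued that O6 would leave poorly unless the carbonyl at C7 were already developed. The forecaster judged that the small ring of the product would cost energy, and that the new carbonyl would not pay for it. From this the forecaster expected a product much less stable than the reactant and a very high barrier. The forecaster inferred that the transition state should then look like the product. It pictured the carbon-oxygen bond as largely gone and the carbon-nitrogen bond as coming in. The two distances should lie near each other, with the forming bond expected to be the slightly shorter one. The forecaster concluded that the saddle point would be late.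

That is the forecast. I move on to the calculation and take geometry before energy.

I begin with the forming bond. The optimised saddle point has C9-N1 measuring 2.01 Å at the transition state. On this distance, the forecast of 1.95 Å for C9-N1 is 0.06 Å shorter than the calculated value and counts as a hit. For scale, the same bond ends as C9-N1 measuring 1.38 Å at the product end of the path.

Next the breaking bond. It starts as C9-O6 measuring 1.39 Å at the reactant end of the path. At the saddle point I find C9-O6 measuring 2.18 Å at the transition state. The forecast of 2.05 Å for C9-O6 is 0.13 Å shorter than the calculated value and counts as a hit.

I check that this is a true saddle point. The vibrational analysis shows a single imaginary frequency of 582i cm-1. What moves in that mode? Of the stretching of the two forming and breaking bonds in the imaginary mode, C9-O6 makes up 58%.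

Now the energy. One convention comes before it: what follows is electronic energy at ωB97M-V/def2-TZVP on geometries from B3LYP-D3(BJ)/def2-SVP in the gas phase wherever nothing else is named, with each barrier counted from the minimum at the reactant end of the path. The climb from the five-membered ring to the four-atom arrangement comes out as a barrier in electronic energy above the minimum at the reactant end of the path at ωB97M-V/def2-TZVP//B3LYP-D3(BJ)/def2-SVP in the gas phase that comes to 67.8 kcal/mol. Against that number, the blind forecast of 52.0 kcal/mol for the barrier in electronic energy above the minimum at the reactant end of the path at ωB97M-V/def2-TZVP//B3LYP-D3(BJ)/def2-SVP in the gas phase lies 15.8 kcal/mol under the calculated value. The other end of the path matters too. The step closes with a 22.0 kcal/mol reaction energy in electronic energy between the minima at the two ends of the path at ωB97M-V/def2-TZVP//B3LYP-D3(BJ)/def2-SVP in the gas phase.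

How far along is the saddle point? I need bond orders for that, and a definition: by bond order is meant the Wiberg bond order in the IAO basis, by charge the IAO charge, at B3LYP-D3(BJ)/def2-SVP. The calculation finds C9-N1 with a bond order of 0.43 at the transition state and C9-O6 with a bond order of 0.22. The bonds at C7 have moved as well, with C7-O6 with a bond order of 1.44 and C7-N1 with a bond order of 1.22.

I turn these into progress. C9-N1 has covered 40% of the way to its product bond order. C9-O6 has covered 78% of the way to its product bond order. Along the path the bonds change in one stage. Then the mean: on average the two forming and breaking bonds stand at 59% of their change in bond order at the transition state. As to where the transition state lies, the blind forecast that the transition state would be late does not hold: the saddle point is central.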